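Start with what the drawing shows. The reactant `C=[C:1](O)[CH:5](O)[C-:4]=[NH2+:9]` has C5 in the middle: it carries a hydroxyl group and one hydrogen, and it is bonded on one side to C1 and on the other to C4. C1 is the inner carbon of an enol unit, with its own hydroxyl group and a double bond to a terminal methylene end. C4 is drawn with a negative charge and a double bond to N9, and N9 bears two hydrogens and the positive charge. C4 has only two neighbours, C5 and N9.

The product `C=[C:1](O)/[C:4]([NH2:9])=[CH:5]/O` keeps every atom but hangs the enol unit elsewhere. C1 is now attached to C4, and C5 has let it go. So the C1-C4 bond forms and the C1-C5 bond breaks. C4-C5 rises to a double bond, and C4-N9 drops to a single bond, which leaves N9 as a plain amino group and removes both formal charges. The whole enol fragment shifts from one carbon to its neighbour, and C1, C4 and C5 make up a ring of three atoms while it does so.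

That leaves the questions. How high is the climb? Where on the way does the top lie? How do the distances from C1 to its old and its new partner stand at that top? Is there a resting place between the two ends?

Two conventions are needed: bond orders are Wiberg bond orders in the IAO basis and charges are IAO charges, and what follows is electronic energy at B3LYP-D3(BJ)/def2-SVP in the gas phase wherever nothing else is named, with each barrier counted from the minimum at the reactant end of the path.

On the matter of a resting place, the path runs in one stage. The place to look next is the top of the path, with an eye on how C1 is held between C4 and C5. The calculation gives that at 32% of the stretch of the path in which the bonds change the electronic energy at B3LYP-D3(BJ)/def2-SVP in the gas phase is 25.8 kcal/mol above the minimum at the reactant end of the path, with C1-C4 at 1.70 Å (bond order 0.60), C1-C5 at 1.70 Å (0.61). As for which of the two bonds has come further there, at the transition state, C1-C4 is further along than C1-C5. For the location of this top, judged by how far the bond changes have come, the transition state is central.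

The height of the climb comes out of the calculation as a barrier of 25.8 kcal/mol in electronic energy above the minimum at the reactant end of the path at B3LYP-D3(BJ)/def2-SVP in the gas phase. A single-point energy on the same geometries gives a barrier of 29.6 kcal/mol in electronic energy above the minimum at the reactant end of the path at ωB97M-V/def2-TZVP//B3LYP-D3(BJ)/def2-SVP in the gas phase.

What remains is the far end of the stretch, where the thing to check is the distance of C1 from C5 and its hold on C4. The calculation gives that at 99% of the stretch of the path in which the bonds change the electronic energy at B3LYP-D3(BJ)/def2-SVP in the gas phase is -12.1 kcal/mol above the minimum at the reactant end of the path, with C1-C4 at 1.49 Å (bond order 0.99), C1-C5 at 2.28 Å (0.04).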